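`CCC(C)=[C:7]=[O:1].C[C:3](F)=[C:4]=O`

Two new bonds have to be made: C3-C7 forms and C4-O1 forms. Nothing has to be broken outright, yet two double bonds each give up their second bond: C3-C4 drops to a single bond, and C7-O1 drops to a single bond. The reaction as drawn is `CCC(C)=[C:7]=[O:1].C[C:3](F)=[C:4]=O>>CC/C(C)=[C:7]1\[O:1][C:4](=O)[C@:3]1(C)F`.

One molecule is `CCC(C)=[C:7]=[O:1]`, a ketene. C7 is its central carbon, doubly bonded on one side to O1 and on the other to a carbon that bears an ethyl group and a methyl group. The other molecule is `C[C:3](F)=[C:4]=O`, also a ketene. Its central carbon is C4, which carries an oxygen of its own that bears no label, and its end carbon is C3, which bears a methyl group and a fluorine atom. No hydrogen sits on C3, C4 or C7 in any of the drawn structures.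

The product is `CC/C(C)=[C:7]1\[O:1][C:4](=O)[C@:3]1(C)F`. It contains a four-membered ring. The atoms of that ring, taken in order, are C7, O1, C4 and C3, and O1 is its one oxygen. C4 keeps its unlabelled oxygen as a carbonyl group outside the ring. C3 keeps its methyl group and its fluorine atom, so the ring carbon next to the carbonyl carbon now carries four different substituents, and it is drawn with one defined configuration. The ethyl group and the methyl group of the other ketene stay on their carbon outside the ring, and that carbon remains doubly bonded to C7, in a double bond drawn with a defined geometry.

As drawn, this reaction is a [2+2] cycloaddition of two ketenes to a 4-alkylidene beta-lactone (the diketene type); a card of that class is counted over 37 such reactions that we have computed ourselves, each with a path that joins its two ends; all of them pair two disubstituted ketenes. At ωB97M-V/def2-TZVP//B3LYP-D3(BJ)/def2-SVP in the gas phase, all energies are electronic; a barrier counts from the separated molecules. On the card the middle eight tenths of the barriers run from 12.7 kcal/mol to 23.3 kcal/mol, around a median of 16.9 kcal/mol. Tried on its own members, each left out in turn, the median of the others misses the calculated barrier by 3.6 kcal/mol on the mean; 38% of these estimates lie within two kcal/mol. For this reaction the estimate, the median of the other members, is 17.0 kcal/mol. The barrier from the calculation itself is 16.6 kcal/mol. Among the card's barriers this one lies inside the span that holds eight of ten. The estimate is 0.4 kcal/mol too high; this miss is smaller than the card's mean error, 3.6 kcal/mol. At the saddle point, C3-C7 measures 1.76 Å to 2.11 Å in eight of ten of the card's reactions, 1.99 Å by the card's estimate and 2.03 Å in the calculation; C4-O1 measures 2.18 Å to 2.48 Å in eight of ten of the card's reactions, 2.36 Å by the card's estimate and 2.26 Å in the calculation. The saddle point is early, judged by how far the bond changes have come.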